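`C=C(C)[N@@H+:6]([O-:8])[CH3:7]`

Both reactants carry the same reacting core: a nitrogen, N6, drawn with a positive charge and bonded to a hydrogen, to the methyl carbon C7 and to the negatively charged oxygen O8. In the product the methyl group sits on oxygen. C7-N6 breaks and C7-O8 forms, and the three reacting atoms make a ring of three at the saddle point. The whole step for the isopropenyl member is `C=C(C)[N@@H+:6]([O-:8])[CH3:7]>>C=C(C)[NH:6][O:8][CH3:7]`, and for the amino member `N[N@@H+:6]([O-:8])[CH3:7]>>N[NH:6][O:8][CH3:7]`.

The one thing that differs is the fourth group on N6. In `C=C(C)[N@H+:6]([CH3:7])[O-:8]` it is an isopropenyl group, attached through the carbon of its double bond. In `[CH3:7][N@@H+:6](N)[O-:8]` it is an amino group, so a second nitrogen is bonded to N6. The change stands directly on an atom that gives up a bond, and one atom away from O8.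

The forecaster reasoned that N6 picks up a lone pair and some radical-like character as the methyl group leaves it. It reasoned that the barrier should depend on how the neighbouring group copes with that. The double bond of the isopropenyl group was expected to spread the new electron density over itself at the transition state. The forecaster thought the amino group would bring a filled orbital next to the developing lone pair, and that the repulsion between them would offset whatever radical stabilisation the second nitrogen offered.

Now the energies are needed, and a word on convention goes in front: barriers are counted from the reactant as the data set optimised it on its own; unless something else is named they are given in electronic energy, in the gas phase, at B3LYP-D3/TZVP. The energies are the RGD1 data set's own, at B3LYP-D3/TZVP; the set assigned each saddle point to its reaction with a trained classifier and reports no path followed from any of them at a DFT level; bond orders and charges are ours, at B3LYP-D3(BJ)/def2-SVP on the data set's geometries.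

On the two barriers: the blind forecast that the isopropenyl member would have the lower barrier holds: the barrier in electronic energy at B3LYP-D3/TZVP in the gas phase (above the reactant as the data set optimised it on its own) for the amino member, 63.7 kcal/mol, is higher than that for the isopropenyl member, 55.0 kcal/mol. The calculation puts the difference plainly: the barrier in electronic energy at B3LYP-D3/TZVP in the gas phase (above the reactant as the data set optimised it on its own) of the isopropenyl member lies 8.7 kcal/mol below that of the amino member. On the size of that difference: the blind forecast of 3.0 kcal/mol for the gap by which the isopropenyl member would lie below the other, both barriers taken in electronic energy at B3LYP-D3/TZVP in the gas phase (above the reactant as the data set optimised it on its own), came out 5.7 kcal/mol too small.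

Next come the two saddle points side by side. A note on terms: by bond order is meant the Wiberg bond order in the IAO basis, by charge the IAO charge, at B3LYP-D3(BJ)/def2-SVP on the data set's geometries. For the two changing bonds and the methyl carbon, the calculation finds that the two members are about the same in the share of its change in bond order that C7-O8 has made, the share of its change in bond order that C7-N6 has made and the charge on C7, all at the transition state. On where the saddle point stands between the two sides, the transition state is central in both members.

The varied group sits on N6. The charge there is the next thing to look at: the charge on N6 at the transition state of the amino member, 0.00 e, is more positive than that at the transition state of the isopropenyl member, -0.06 e. The oxygen that receives the methyl group comes after that: the charge on O8 at the transition state of the isopropenyl member, -0.55 e, is more positive than that at the transition state of the amino member, -0.58 e.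

What remains is the energy between reactant and product, where the calculation finds that the reaction energy in electronic energy at B3LYP-D3/TZVP in the gas phase (between the molecules of the two sides, each as the data set optimised it on its own) for the isopropenyl member, -17.1 kcal/mol, is lower than that for the amino member, -7.3 kcal/mol.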